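In the reactant `C[C@:7]1(C2OCCO2)[CH2:4][C:2](=O)[O:8]1`, the carbon C7 is bonded to the ring oxygen O8 and carries a methyl group and a five-membered ring with two oxygen atoms, attached through the carbon that lies between those oxygens. C7 is also bonded to the methylene carbon C4, and C4 is bonded to the carbonyl carbon C2. C2 is bonded to O8, and these four atoms make up a four-membered lactone ring. The step `C[C@:7]1(C2OCCO2)[CH2:4][C:2](=O)[O:8]1>>C[C:7](C1OCCO1)=[CH2:4].O=[C:2]=[O:8]` takes this ring apart: C4-C2 breaks, C7-O8 breaks, C4-C7 rises to a double bond in `C=C(C)C1OCCO1`, and O8-C2 rises to a double bond in `O=C=O`. The saddle point of this step and the minima on both sides were optimised at B3LYP-D3(BJ)/def2-SVP, and every other level here is a single point on those geometries. How high is the barrier at each level? What is the energy of the whole step? And how far does each barrier lie from the one at the level of the geometry?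

Unless something else is named, an energy here is an electronic energy at B3LYP-D3(BJ)/def2-SVP in the gas phase, and a barrier is counted from the reactant at its lowest located minimum. For this saddle point, the calculation gives a 34.8 kcal/mol barrier in electronic energy above the reactant at its lowest located minimum at B3LYP-D3(BJ)/def2-SVP in the gas phase. An exchange of the basis set alone leads to a 32.2 kcal/mol barrier in electronic energy above the reactant at its lowest located minimum at B3LYP-D3(BJ)/def2-TZVP//B3LYP-D3(BJ)/def2-SVP in the gas phase. A second functional, on a third basis set, yields a 43.2 kcal/mol barrier in electronic energy above the reactant at its lowest located minimum at M06-2X/6-31G(d)//B3LYP-D3(BJ)/def2-SVP in the gas phase. A third functional, on the basis set of the second level, yields a 40.1 kcal/mol barrier in electronic energy above the reactant at its lowest located minimum at ωB97M-V/def2-TZVP//B3LYP-D3(BJ)/def2-SVP in the gas phase.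

The energy of the whole step compares the lactone with the alkene and carbon dioxide, taken in the same order of levels. The level of the geometry has a reaction energy of -3.9 kcal/mol in electronic energy between the separate, relaxed molecules of the two sides at B3LYP-D3(BJ)/def2-SVP in the gas phase. With the basis set exchanged alone, the step has a reaction energy of -10.5 kcal/mol in electronic energy between the separate, relaxed molecules of the two sides at B3LYP-D3(BJ)/def2-TZVP//B3LYP-D3(BJ)/def2-SVP in the gas phase. The second functional yields a reaction energy of 1.4 kcal/mol in electronic energy between the separate, relaxed molecules of the two sides at M06-2X/6-31G(d)//B3LYP-D3(BJ)/def2-SVP in the gas phase. The third functional yields a reaction energy of -3.6 kcal/mol in electronic energy between the separate, relaxed molecules of the two sides at ωB97M-V/def2-TZVP//B3LYP-D3(BJ)/def2-SVP in the gas phase.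

The barriers now return, each beside the one at the level of the geometry. For the exchange of the basis set alone, set against B3LYP-D3(BJ)/def2-SVP, B3LYP-D3(BJ)/def2-TZVP//B3LYP-D3(BJ)/def2-SVP lowers the barrier, counted from the reactant at its lowest located minimum, by 2.6 kcal/mol, both in electronic energy in the gas phase. For the second functional, set against B3LYP-D3(BJ)/def2-SVP, M06-2X/6-31G(d)//B3LYP-D3(BJ)/def2-SVP raises the barrier, counted from the reactant at its lowest located minimum, by 8.4 kcal/mol, both in electronic energy in the gas phase. For the third functional, set against B3LYP-D3(BJ)/def2-SVP, ωB97M-V/def2-TZVP//B3LYP-D3(BJ)/def2-SVP raises the barrier, counted from the reactant at its lowest located minimum, by 5.3 kcal/mol, both in electronic energy in the gas phase.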